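`O=[C:7]=[CH:9]Br.FC(F)[CH:4]=[O:8]>>O=[C:7]1[C@H:9](Br)[C@H:4](C(F)F)[O:8]1`

`O=[C:7]=[CH:9]F.FC(F)[CH:4]=[O:8]>>O=[C:7]1[C@H:9](F)[C@H:4](C(F)F)[O:8]1`

As drawn, from left to right, either reaction is a [2+2] cycloaddition of a ketene with a carbonyl compound to a beta-lactone.

In the bromo member and the fluoro member alike, the partner of the ketene is difluoroacetaldehyde, whose carbonyl carbon C4 carries a difluoromethyl group and a hydrogen and is double-bonded to O8. The ketene supplies C7, the central carbon, which holds the terminal oxygen, and C9, its end carbon. Two bonds form: C9-C4 joins the end carbon of the ketene to the aldehyde carbon, and C7-O8 joins the central carbon of the ketene to the aldehyde oxygen. C9-C7 drops to a single bond, and C4-O8 drops to a single bond. The one group changed sits on C9, an atom that gains a bond: it is a bromine atom in the bromo member and a fluorine atom in the fluoro member. Each product has a four-membered ring of three carbons and one oxygen. On that ring, C7 is the carbonyl carbon, C9 bears the halogen, and C4 bears the difluoromethyl group.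

No lower barrier is named where the two lie within 1.0 kcal/mol; all barriers here are electronic energies in the gas phase; the energies at both levels rest on the geometries optimised at B3LYP-D3(BJ)/def2-SVP; either member's barrier starts from the separated molecules.

For the bromo member the barrier at B3LYP-D3(BJ)/def2-SVP is 14.5 kcal/mol, for the fluoro member it is 8.2 kcal/mol: the fluoro member has the lower one, by 6.3 kcal/mol.

The barriers at B3LYP-D3(BJ)/def2-TZVP are 17.0 kcal/mol for the bromo member and 10.9 kcal/mol for the fluoro member: the two lie 6.1 kcal/mol apart, and the fluoro member has the lower barrier.

Between B3LYP-D3(BJ)/def2-SVP and B3LYP-D3(BJ)/def2-TZVP the two barriers move by +2.5 kcal/mol (the bromo member) and +2.7 kcal/mol (the fluoro member); with its sign, as the fluoro member's barrier less the bromo member's, the gap reads -6.3 kcal/mol and then -6.1 kcal/mol: a move of 0.2 kcal/mol.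

Across 461 counted pairs of 357 reactions in this class, barriers move by 2.8 kcal/mol in the median, gaps by 0.4 kcal/mol, each taken without its sign; in eight of ten pairs the gap moves by 0.8 kcal/mol at most; among the 338 pairs with a called gap at B3LYP-D3(BJ)/def2-SVP the order is the same at B3LYP-D3(BJ)/def2-TZVP for 323, the other way round for none and too close to call for 15; the count holds this pair too.

Where a further pair of the class comes in, the gap at B3LYP-D3(BJ)/def2-SVP stands for the gap at B3LYP-D3(BJ)/def2-TZVP, give or take 0.8 kcal/mol in eight cases of ten; the barriers themselves move at least twice as far: 2.8 kcal/mol in the median against 0.4 kcal/mol; what is counted is how the change of level carries through a pair, not the error of either level.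

This pair's own move of the gap, 0.2 kcal/mol, lies within the 0.8 kcal/mol of eight in ten; the fluoro member has the lower barrier at B3LYP-D3(BJ)/def2-SVP and at B3LYP-D3(BJ)/def2-TZVP alike: the order holds.

How often such an estimate holds was counted on some computed cases of the class; for further cases it may hold less often.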